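Two groups sit next to the reacting atoms of `CN(C)C(=O)[C:2]1=[C:1](C)[O:6][C:4](=[O:5])[C:8]1=[O:10]`: a methyl group on C1 and a dimethylamide group, joined through its carbonyl carbon, on C2. C8 carries the ketone oxygen O10, C4 carries the carbonyl oxygen O5, and O6 links C4 to C1, closing a five-membered ring of C1, C2, C8, C4 and O6. The change as drawn is `CN(C)C(=O)[C:2]1=[C:1](C)[O:6][C:4](=[O:5])[C:8]1=[O:10]>>CN(C)C(=O)[C:2]([C:1](C)=[O:6])=[C:8]=[O:10].[C-:4]#[O+:5]`.

The step drawn here, read from left to right, is a loss of carbon monoxide from a furan-2,3-dione to an alpha-oxoketene.

Two ring bonds break, O6-C4 and C4-C8, and these are the two ring bonds on C4. C4 leaves with O5 as `[C-:4]#[O+:5]`, drawn with a triple bond between the two atoms, a formal negative charge on C4 and a formal positive charge on O5. O6-C1 rises to a double bond, and C1 with its methyl group makes up an acetyl group. C2-C1 drops to a single bond. C8-C2 rises to a double bond, and C8 is the central carbon of the ketene unit in `C[C:1](=[O:6])[C:2](=[C:8]=[O:10])C(=O)N(C)C`, double-bonded to both C2 and O10. In this open-chain product, C2 carries the acetyl carbon C1, the amide carbonyl carbon and C8, with no hydrogen.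

One level serves throughout, B3LYP-D3(BJ)/def2-SVP, and the energies are electronic; a solvent model enters by single points alone, on the geometries optimised in the gas phase; each barrier stands above the reactant at its lowest located minimum. This step's barrier stands at 30.0 kcal/mol in the gas phase and at 31.6 kcal/mol in a conductor-like polarizable continuum model of toluene, a shift of +1.6 kcal/mol with the change of medium. In the class as counted, 368 steps, the median of the shifts is +1.7 kcal/mol, and +0.9 kcal/mol to +2.0 kcal/mol is the span of eight in ten; this step belongs to those counted and lies within that span. With a further step of the class in view, add 1.7 kcal/mol to the value in the gas phase, and the result estimates that step's barrier in the conductor-like model of toluene; that estimate has a margin of 0.8 kcal/mol, the farthest that the span runs from its median; such a margin leaves the continuum model's own error aside. With this step's own numbers the rule reads 30.0 kcal/mol plus 1.7 kcal/mol, or 31.7 kcal/mol; the calculation in the conductor-like model of toluene gives 31.6 kcal/mol, so that 0.1 kcal/mol lies between the two, inside the margin; the barrier in the gas phase, left as it is, lies 1.6 kcal/mol from the value computed in the conductor-like model of toluene.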